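`COC(=O)O[C:1](=[CH2:6])[CH-:2][N+:3]#[C:7]C>>COC(=O)O[C:1]1=[CH:2][N:3]=[C:7](C)[CH2:6]1`

`C[Si](C)(C)[C:1](=[CH2:6])[CH-:2][N+:3]#[C:7]C>>C[Si](C)(C)[C:1]1=[CH:2][N:3]=[C:7](C)[CH2:6]1`

Taken from left to right as drawn, each of the two reactions is a 1,5-electrocyclisation of a C-vinyl nitrile ylide.

The methoxycarbonyloxy member and the trimethylsilyl member share one reacting chain of five atoms, C6, C1, C2, N3 and C7, with a methyl group on C7. On the left-hand side of each reaction, this chain is open. Its methylene end, C6, is double-bonded to C1, and C1 is bonded to C2, which carries one hydrogen and a formal negative charge. C2 is bonded to N3, which carries a formal positive charge and is triple-bonded to C7. On the right-hand side of each reaction stands a neutral five-membered ring made of these same five atoms. The new bond is C7-C6, and it closes the ring. No bond between these atoms is gone. C1-C6 drops to a single bond, and C2-C1 rises to a double bond. C7-N3 is drawn triple on the left-hand side and double on the right-hand side. The one group that is changed sits on C1: a methoxycarbonyloxy group, attached through oxygen, in the methoxycarbonyloxy member, and a trimethylsilyl group, attached through silicon, in the trimethylsilyl member. On both sides, this group stands directly on C1, an atom whose bonds change, and C1 is next to C6, one end of the new bond. On the right-hand side, C1 is a ring atom.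

The structures of reactants and products were optimised once, at B3LYP-D3(BJ)/def2-SVP, and both levels use them; the reaction energies compared are electronic ones, for the gas phase; lower means more negative or less positive, and a lower member is named only where the two differ by more than 1.0 kcal/mol; either member's reaction energy is a difference between the reactant and the product, each at its lowest located minimum: right-hand side less left-hand side. The methoxycarbonyloxy member's reaction energy at B3LYP/def2-SVP amounts to -40.0 kcal/mol, the trimethylsilyl member's to -43.3 kcal/mol: a difference of 3.3 kcal/mol, and the trimethylsilyl member lies lower. At B3LYP-D3(BJ)/def2-SVP, -39.9 kcal/mol is computed as the reaction energy of the methoxycarbonyloxy member, -42.3 kcal/mol as that of the trimethylsilyl member; the difference comes to 2.4 kcal/mol, and the lower value belongs to the trimethylsilyl member. The trimethylsilyl member's reaction energy less the methoxycarbonyloxy member's equals the energy of an exchange on paper, in which the trimethylsilyl member's reaction runs forwards and the methoxycarbonyloxy member's backwards. The step from B3LYP/def2-SVP to B3LYP-D3(BJ)/def2-SVP changes the reaction energy of the methoxycarbonyloxy member by +0.1 kcal/mol and that of the trimethylsilyl member by +1.0 kcal/mol; that takes the difference from -3.3 kcal/mol to -2.4 kcal/mol: a change of 0.9 kcal/mol. In this class, where 121 pairs of 108 reactions are counted, the median shift of a reaction energy is 0.9 kcal/mol in size, the median change of a difference 0.5 kcal/mol; eight in ten differences change by 0.9 kcal/mol or less; for the 87 pairs that can be ranked at B3LYP/def2-SVP, the ranking at B3LYP-D3(BJ)/def2-SVP is the same in 78, reversed in none and too close to call in 9; this pair is one of the pairs counted for the class. If a pair is a new one of this class, no correction is applied: the difference at B3LYP/def2-SVP is taken over at B3LYP-D3(BJ)/def2-SVP, and eight times out of ten that misses by 0.9 kcal/mol or less; of the 87 ranked pairs the ranking survives in 78; single reaction energies are shifted more, but less than twice as much: 0.9 kcal/mol against 0.5 kcal/mol in the median; whether either level is right in itself, these counts do not say. This pair's own difference changes by 0.9 kcal/mol between the two settings, within the rule's 0.9 kcal/mol; and the trimethylsilyl member keeps the lower reaction energy from B3LYP/def2-SVP to B3LYP-D3(BJ)/def2-SVP.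

How often such an estimate holds was counted on some computed cases of the class; for further cases it may hold less often.

B3LYP-D3(BJ)/def2-SVP puts the reaction energies too high: on the same geometries ωB97M-V/def2-TZVP gives -47.9 kcal/mol for the methoxycarbonyloxy member and -52.1 kcal/mol for the trimethylsilyl member.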